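`N#C[C:4]1(C#N)[CH2:9][N:7]1c1ccc(C(F)(F)F)cc1`

Which bonds change in this step, between which atoms, and how high is its barrier?

As drawn, two cyano groups sit on C4, two hydrogens on C9, and on N7 a phenyl ring that carries a trifluoromethyl group in the para position: `N#C[C:4]1(C#N)[CH2:9][N:7]1c1ccc(C(F)(F)F)cc1>>N#C[C-:4](C#N)[N+:7](c1ccc(C(F)(F)F)cc1)=[CH2:9]`. As drawn, from left to right, this step is a ring opening of an aziridine to an azomethine ylide.

The reactant holds a three-membered ring of one nitrogen and two carbons. The atoms of that ring are C4, C9 and N7, and each of them is bonded to the other two. C4 has no hydrogen: outside the ring it carries the carbon atoms of the two cyano groups. C9 is the methylene group of the ring, with nothing on it but its two hydrogens. N7 has three single bonds, two inside the ring and one to the ipso carbon of the phenyl ring. The reactant carries no formal charge on any atom.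

In this step C4-C9 breaks and N7-C9 rises to a double bond. No bond forms between atoms that were apart in the reactant. C4 and N7 stay bonded to each other by a single bond. What is new in the product is an open chain of three atoms in place of the small ring: C4 now bears a formal negative charge next to its two cyano groups, N7 bears a formal positive charge, and C9 is a methylene end. The two formal charges cancel, and the molecule as a whole is neutral on both sides of the arrow.

Gas phase, electronic energies, barriers from the reactant at its lowest located minimum; the geometries come from B3LYP-D3(BJ)/def2-SVP. +0.5 kcal/mol: by so much this step's barrier moves from B3LYP-D3(BJ)/def2-SVP, 25.0 kcal/mol, to B3LYP-D3(BJ)/def2-TZVP, 25.5 kcal/mol. The 57 steps of its class computed alike show +0.6 kcal/mol in the median for that change, eight of ten between 0.0 kcal/mol and +0.6 kcal/mol: this step lies inside that span. The barrier at B3LYP-D3(BJ)/def2-SVP with the class's median added came within 0.6 kcal/mol of the barrier at B3LYP-D3(BJ)/def2-TZVP in eight of ten or more of these steps: allow for as much on a next step of the class. Held against this step: the sum, 25.6 kcal/mol, lies 0.1 kcal/mol from the barrier at B3LYP-D3(BJ)/def2-TZVP, 25.5 kcal/mol: inside the allowance. B3LYP-D3(BJ)/def2-TZVP puts this step's barrier too low: on the same geometries ωB97M-V/def2-TZVP gives 33.2 kcal/mol.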